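Start with what the forecaster could see, and what it could not. It had the drawn structures, the bonds that change, the level and the medium, and it had no number from the calculation. You get the same view here: `CS(=O)(=O)[N:6]=[N+:1]=[N-:7].CS(=O)(=O)[C:5](C)=[CH2:8]>>CS(=O)(=O)[N:6]1[N:1]=[N:7][C@:5](C)(S(C)(=O)=O)[CH2:8]1`. As drawn, from left to right, this step is a 1,3-dipolar cycloaddition of an azide to an alkene. Partner A is `CS(=O)(=O)[N:6]=[N+:1]=[N-:7]`, which bears N1, N6 and N7, and partner B is `[CH2:8]=[C:5](C)S(C)(=O)=O`, which bears C5 and C8.

What can you read off this drawing? Partner A is a chain of three nitrogens, N6, N1 and N7, with a methylsulfonyl group on N6. Partner B has the double bond C8-C5. C5 carries a methyl group and a methylsulfonyl group, and C8 is a bare methylene end. On the product side N6-C8 forms, N7-C5 forms, and the atoms N6, N1, N7, C5 and C8 make up a ring of five. C8-C5 drops to a single bond, and so does N6-N1.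

What would somebody make of these structures with no computer at hand? The forecaster reasoned that both partners were electron-poor, with a sulfonyl group pulling on each. It concluded that no strongly matched donor-acceptor pairing should be available, and that this should raise the barrier. The forecaster thought that the methyl and sulfonyl groups on C5 would raise the barrier further. It inferred a figure for the barrier from these arguments.

And the two new bonds? The forecaster reasoned that C8 would be the more electrophilic end, and that N6-C8 should therefore be well developed. It expected N7-C5 to stay considerably longer at the substituted carbon C5. Where would the saddle point sit on the path? The forecaster reasoned that an exothermic step should have no late transition state. It pictured one bond fairly developed and the other still long, and it concluded that the transition state would be central.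

Now turn to the calculation, and take the geometry of the saddle point. The optimised structure carries a single imaginary frequency of 387i cm-1, and along the path the bonds change in one stage. N6-C8 makes up 43% of the stretching of the two forming bonds in the imaginary mode, and N7-C5 makes up 57% of the stretching of the two forming bonds in the imaginary mode.

How long are the new bonds at this point? The calculation has N6-C8 at 2.10 Å at the transition state. The forecast of 2.08 Å for N6-C8 came out 0.02 Å too short, which counts as a hit. At the carbon with the two substituents, the computed structure shows N7-C5 at 2.24 Å. The forecast of 2.38 Å for N7-C5 came out 0.14 Å too long, which counts as a hit. For a yardstick, look at the finished ring, with N6-C8 at 1.47 Å at the product end of the path and N7-C5 at 1.48 Å.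

How far have the bonds come, then? By bond order is meant the Wiberg bond order in the IAO basis, by charge the IAO charge, at B3LYP-D3(BJ)/def2-SVP. The new bonds stand at a bond order of 0.35 for N6-C8 at the transition state and a bond order of 0.31 for N7-C5. The old bonds of the azide and the alkene stand at a bond order of 1.41 for N6-N1, a bond order of 1.54 for C8-C5 and a bond order of 2.14 for N1-N7. N6-C8 has made 36% of its change in bond order, and N7-C5 has made 31% of its change in bond order. On average the two forming bonds stand at 34% of their change in bond order, with a synchronicity of 0.92 at the transition state to go with it. On the place of the saddle point along the path, the blind forecast that the transition state would be central does not hold: the saddle point is early.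

What about the electrons? The gap from the HOMO of partner A to the LUMO of partner B at B3LYP-D3(BJ)/def2-SVP, 7.3 eV, is larger than the gap from the HOMO of partner B to the LUMO of partner A at B3LYP-D3(BJ)/def2-SVP, 5.6 eV. Partner B has given up 0.04 e of charge at the transition state, and partner A has taken up 0.04 e of charge at the transition state.

Now for the energies. Unless something else is named, barriers are counted from the separated molecules and given in electronic energy, in the gas phase, at ωB97M-V/def2-TZVP//B3LYP-D3(BJ)/def2-SVP. What does it cost to bring the two partners into the shape of the saddle point? Split the climb into its parts, and the 24.6 kcal/mol of electronic energy to distort partner A, the 9.6 kcal/mol of electronic energy to distort partner B and the electronic interaction energy of -25.2 kcal/mol between them add up to the barrier of 9.0 kcal/mol in electronic energy above the separated molecules at B3LYP-D3(BJ)/def2-SVP in the gas phase. Across the whole step the calculation has a -31.2 kcal/mol reaction energy at ωB97M-V/def2-TZVP//B3LYP-D3(BJ)/def2-SVP in the gas phase, in electronic energy, between the separate, relaxed molecules of the two sides.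

How high is the barrier? The calculation arrives at a barrier of 18.2 kcal/mol at ωB97M-V/def2-TZVP//B3LYP-D3(BJ)/def2-SVP in the gas phase, in electronic energy, above the separated molecules. The blind forecast of 24.0 kcal/mol for the barrier in electronic energy above the separated molecules at ωB97M-V/def2-TZVP//B3LYP-D3(BJ)/def2-SVP in the gas phase came out 5.8 kcal/mol too high.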